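`Br[C:8]([CH:3]=[CH2:6])=[CH2:4].C[C:7](C1CC1)=[S:1]>>C[C@@:7]1(C2CC2)[CH2:6][CH:3]=[C:8](Br)[CH2:4][S:1]1`

`N#C[C:8]([CH:3]=[CH2:6])=[CH2:4].C[C:7](C1CC1)=[S:1]>>C[C@:7]1(C2CC2)[CH2:6][CH:3]=[C:8](C#N)[CH2:4][S:1]1`

Each of the two reactions drawn here, read from left to right, is a hetero-Diels-Alder reaction of a diene with a thiocarbonyl compound.

The single change between the two structures is the group on C8: a bromine atom in the bromo member, a cyano group in the cyano member. That carbon belongs to the diene in each case, a chain of four carbons, C6, C3, C8 and C4, with double bonds C6-C3 and C8-C4. The partner is the same molecule in both reactions, a thioketone: C7 carries a methyl group and a cyclopropyl ring and is double-bonded to S1. In both members two bonds form, C6-C7 and C4-S1, joining the two ends of the diene to the carbon and the sulfur of the thiocarbonyl group. C6-C3 drops to a single bond, C8-C4 drops to a single bond, C7-S1 drops to a single bond, and C3-C8 rises to a double bond. The changed group sits on an atom that takes no new partner: C8 is directly joined to C4, one end of the diene, where a new bond is made. Each product is a six-membered ring of S1, C7, C6, C3, C8 and C4, with its ring double bond between C3 and C8. The bromine atom or the cyano group stays on C8, and C7 keeps its methyl and cyclopropyl groups.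

Gaps of 1.0 kcal/mol or less are left uncalled; the zero of both barriers is the separated molecules; the energies in both media rest on the geometries optimised in the gas phase; the kind of energy and the level stay the same throughout: electronic energy, at B3LYP-D3(BJ)/def2-SVP.

The bromo member's barrier stands at 9.4 kcal/mol and the cyano member's at 8.1 kcal/mol in the gas phase; the gap is 1.3 kcal/mol, and the lower barrier is the cyano member's.

The barriers in a conductor-like polarizable continuum model of acetonitrile are 10.4 kcal/mol for the bromo member and 8.6 kcal/mol for the cyano member, a gap of 1.8 kcal/mol with the cyano member as the lower.

Set against the gas phase, the conductor-like model of acetonitrile moves the bromo member's barrier by +1.0 kcal/mol and the cyano member's by +0.5 kcal/mol; the cyano member's barrier less the bromo member's makes a gap of -1.3 kcal/mol before the change and of -1.8 kcal/mol after, a move of 0.5 kcal/mol.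

For the 80 pairs counted in this class, which 107 reactions make up, the sizes of the moves have these medians: 0.8 kcal/mol for a barrier, 0.4 kcal/mol for a gap; for eight of ten gaps the move is 0.7 kcal/mol or less; 57 of the pairs have a gap that is called in the gas phase: in the conductor-like model of acetonitrile the order is kept in 55 of these, turned round in none and too close to call in 2; this pair is among those counted.

Turning to a further pair of the class, the gap in the conductor-like model of acetonitrile is estimated as the gap in the gas phase, plus or minus 0.7 kcal/mol in eight cases of ten; against a gap's 0.4 kcal/mol, a barrier's own median move is 0.8 kcal/mol: twice as much or more; how true the continuum model is lies outside these numbers.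

Worked on this pair: a move of 0.5 kcal/mol, within the allowance of 0.7 kcal/mol; and the order stands: the lower barrier is the cyano member's in the gas phase and in the conductor-like model of acetonitrile.

How often such an estimate holds was counted on some computed cases of the class; for further cases it may hold less often.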